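Which bonds have to be made and which broken in `CS[C:9](=[S:3])[O:2][C@H:4](C(F)(F)F)[CH2:5]C(C)=O>>CS[C:9]([SH:3])=[O:2].CC(=O)/[CH:5]=[CH:4]/C(F)(F)F`, and what does each molecule look like?

One bond has to be made, H5-S3, and two have to be broken, H5-C5 and C4-O2. The step drawn here, read from left to right, is a Chugaev elimination.

On the left stands a single molecule, `CS[C:9](=[S:3])[O:2][C@@H:4]([CH2:5]C(C)=O)C(F)(F)F`. Its C9 is a thiocarbonyl carbon: it holds S3 by a double bond and also carries a methylthio group and O2. O2 is singly bonded to C4, a stereocentre that bears a trifluoromethyl group and one hydrogen. Next to C4 lies C5, a methylene carbon that carries an acetyl group, and H5 is one of its two hydrogens.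

On the right stand two molecules. One of them is `CS[C:9](=[O:2])[SH:3]`, a carbonyl compound with a thiol group. H5 passes from C5 to S3 to make that thiol group. C9-S3 drops to a single bond, and O2-C9 rises to a double bond. The other molecule is the enone `CC(=O)/[CH:5]=[CH:4]/C(F)(F)F`. Here C5-C4 rises to a double bond, with the acetyl group on C5 and the trifluoromethyl group on C4 drawn trans across it.

The geometries come from B3LYP-D3(BJ)/def2-SVP and stay the same at both levels; by reaction energy is meant the difference between the separate, relaxed molecules of the two sides; all energies are electronic energies in the gas phase. For this step the calculation gives a reaction energy of 6.2 kcal/mol at B3LYP/def2-SVP and of 13.1 kcal/mol at B3LYP-D3(BJ)/def2-SVP: the reaction energy shifts by +6.9 kcal/mol. For this class (224 counted steps), the median shift is +7.8 kcal/mol, with eight of ten between +5.5 kcal/mol and +10.0 kcal/mol; among those counted, this step lies inside that span. With a further step of this class in hand, add 7.8 kcal/mol to the value at B3LYP/def2-SVP, and the result estimates that step's reaction energy at B3LYP-D3(BJ)/def2-SVP, give or take 2.3 kcal/mol (how far that span reaches from its median); it is the shift's spread that the margin measures: how near either level comes to the true value is another matter. This step by the rule: 6.2 kcal/mol plus 7.8 kcal/mol comes to 14.0 kcal/mol, where B3LYP-D3(BJ)/def2-SVP gives 13.1 kcal/mol; the two values lie 0.9 kcal/mol apart, inside the margin; taken over unchanged, the value at B3LYP/def2-SVP would lie 6.9 kcal/mol from the one at B3LYP-D3(BJ)/def2-SVP.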